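In `N#CC[N:9]=[N+:6]=[N-:5].CO[C:2](C)=[CH2:1]>>CO[C@:2]1(C)[N:5]=[N:6][N:9](CC#N)[CH2:1]1`, the bonds to be made are N9-C1 and N5-C2. The step drawn here, read from left to right, is a 1,3-dipolar cycloaddition of an azide to an alkene. The drawing breaks no bond outright: N9-N6 drops to a single bond, and C1-C2 drops to a single bond. The azide `N#CC[N:9]=[N+:6]=[N-:5]` is a chain of three nitrogen atoms. N9 carries a methylene group that bears the cyano group, and it is doubly bonded to N6, which has a formal positive charge; N5, at the end of the chain, has a formal negative charge. In the alkene `[CH2:1]=[C:2](C)OC`, C1 is a terminal methylene carbon, and C2 carries a methoxy group and a methyl group. The product `CO[C@@:2]1(C)[CH2:1][N:9](CC#N)[N:6]=[N:5]1` is a five-membered ring of N5, N6, N9, C1 and C2, with no formal charge on any atom and its one ring double bond between N5 and N6. N9 is bonded to N6, to C1 and to the methylene group of its substituent. C2 is a stereocentre, drawn with one configuration, and holds N5, C1, the methoxy group and the methyl group. Every structure stays as optimised in the gas phase; a solvent model changes the energy alone; as its zero a barrier has the separated molecules; the level is B3LYP-D3(BJ)/def2-SVP throughout, and the kind of energy is electronic. In the gas phase this step's barrier is 18.5 kcal/mol; in a conductor-like polarizable continuum model of toluene it is 19.3 kcal/mol: a change of +0.8 kcal/mol. Among the steps counted for the class, 759 in all, the shifts centre on a median of +0.9 kcal/mol, with eight of ten inside +0.4 kcal/mol to +1.6 kcal/mol; this step is one of the counted; it lies within that span. As for a further step of this class, the class's rule gives that step's barrier in the conductor-like model of toluene as the one in the gas phase plus 0.9 kcal/mol; the margin on that is 0.7 kcal/mol (so far does the span reach from its median); the margin takes up the spread of the shift: how near a continuum model comes to a real solvent is another matter; at 0.7 kcal/mol the margin is over half of the median's 0.9 kcal/mol: the rule says which way the barrier shifts rather than how far. Carried out on this step, the rule gives 18.5 kcal/mol plus 0.9 kcal/mol, that is 19.4 kcal/mol; computed in the conductor-like model of toluene, the barrier is 19.3 kcal/mol, and that leaves 0.1 kcal/mol, inside the margin; the barrier in the gas phase, left as it is, lies 0.8 kcal/mol from the value computed in the conductor-like model of toluene.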